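Student: What happens to this ring when it gives off carbon dioxide, and in what sequence do its bonds change?

Tutor: Good question, and the drawing already answers part of it, so let us stand at the reactant end of the path and read the structures. The step is `O=[c:8]1[o:9][n:5][c:1]([CH2:4]C2OCCO2)[o:6]1>>O=[C:8]=[O:9].C1COC([CH2:4][N:5]=[C:1]=[O:6])O1`. The step drawn here, read from left to right, is a loss of carbon dioxide from a dioxazolone to an isocyanate (the Lossen type).

The reactant, `O=[c:8]1[o:9][n:5][c:1]([CH2:4]C2OCCO2)[o:6]1`, holds two five-membered rings joined through a methylene group. Take the ring on the left of that group. C8 carries the carbonyl oxygen and is bonded to O9 and O6. O9 is bonded to N5, N5 to C1, and C1 to O6, which closes the ring. C1 also holds the methylene carbon C4, and C4 holds the second ring, which appears unchanged on both sides of the arrow.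

Now compare the two sides. Three atoms leave as `O=[C:8]=[O:9]`: C8, O9 and the carbonyl oxygen. What stays is `[O:6]=[C:1]=[N:5][CH2:4]C1OCCO1`, where the chain runs from C4 to N5, from N5 to C1, and from C1 to O6. C4 starts on C1 and ends on N5. So C4-N5 is a new bond, while C4-C1, N5-O9 and C8-O6 break. In the drawn products, C1-O6 rises to a double bond, and O9-C8 rises to a double bond.

Two conventions come in here. The level is B3LYP-D3(BJ)/def2-SVP in the gas phase and the energies are given in electronic energy, unless something else is named; a barrier is counted from the minimum at the reactant end of the path. Bond orders are Wiberg bond orders in the IAO basis. The path runs in one stage.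

Where on the way does the transition state lie? The transition state comes at 40% of the stretch of the path in which the bonds change. And how far have the bonds come at that saddle point? Judged by how far the bond changes have come at the transition state, 46% on average (under 40% early, over 60% late), the transition state is central; the per cent of the stretch says where it lies on the way, which is another measure.

How high is the climb to it? The calculation finds a barrier in electronic energy above the minimum at the reactant end of the path at B3LYP-D3(BJ)/def2-SVP in the gas phase that comes to 39.3 kcal/mol. Beside it stands a barrier in electronic energy above the minimum at the reactant end of the path at ωB97M-V/def2-TZVP//B3LYP-D3(BJ)/def2-SVP in the gas phase that comes to 43.7 kcal/mol.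

Do the bonds change together, or one after the other? Along the path C8-O6 changes before C4-N5, and along the path C8-O6 changes before C4-C1. Along the path C4-N5 lags behind N5-O9, and along the path C4-C1 lags behind N5-O9.

Now keep your eye on C4, the atom that changes partners, and on the two ring bonds N5-O9 and C8-O6. 49% into the stretch of the path in which the bonds change, the electronic energy at B3LYP-D3(BJ)/def2-SVP in the gas phase stands at 37.3 kcal/mol above the minimum at the reactant end of the path; C4-N5 is 2.09 Å long (bond order 0.26), C4-C1 is 1.61 Å long (0.71), N5-O9 is 2.10 Å long (0.16), C8-O6 is 2.33 Å long (0.09).

Stay with C4, and compare its distances to N5 and to C1 once more. 98% into that stretch the energy stands at -9.3 kcal/mol; C4-N5 is 1.55 Å long (bond order 0.86), C4-C1 is 2.05 Å long (0.09), N5-O9 is 2.78 Å long (0.00), C8-O6 is 2.57 Å long (0.01).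

The point at 98% of that stretch is not the path's end: its energy stands 39.0 kcal/mol above the minimum at the product end of the path. The step as drawn has a reaction energy in electronic energy between the minima at the two ends of the path at B3LYP-D3(BJ)/def2-SVP in the gas phase that comes to -48.3 kcal/mol.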